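`CC(C)[C:9]#[N+:2][O-:4].C[C:3](F)=[CH2:8]`

Start with the drawings, as I would with any pair of substrates. One partner is the same nitrile oxide in both reactions, `CC(C)[C:9]#[N+:2][O-:4]`: an isopropyl group on C9, then N2, then O4 at the end of the chain. The other partner is a small alkene with two different ends. C8 is a plain methylene end and carries only hydrogens. C3 carries a methyl group and a halogen. In the fluoro member that halogen is fluorine, `[CH2:8]=[C:3](C)F`; in the bromo member it is bromine, `C=C(C)Br`. Nothing else differs, and the isopropyl group on C9 stays put in both.

The one change stands directly on C3, a reacting atom. C9-C3 forms, O4-C8 forms, C9-N2 drops to a double bond, and C3-C8 drops to a single bond. A ring of five atoms closes in the products, `CC(C)[C:9]1=[N:2][O:4][CH2:8][C@:3]1(C)F` for fluoro and `CC(C)[C:9]1=[N:2][O:4][CH2:8][C@@:3]1(C)Br` for bromo, with the halogen and the methyl group both on C3.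

A chemist looking at this swap has plain questions. How high is the barrier with each halogen? Does the halogen on C3 alter how far the bond at that carbon has come at the transition state? What about the bond at the methylene end? Where does each reaction finish?

Energies come next. The level is ωB97M-V/def2-TZVP//B3LYP-D3(BJ)/def2-SVP in the gas phase and the energies are given in electronic energy, unless something else is named; a barrier is counted from the separated molecules. For the swap on C3, from the fluoro member to the bromo member the barrier in electronic energy above the separated molecules at ωB97M-V/def2-TZVP//B3LYP-D3(BJ)/def2-SVP in the gas phase goes down by 3.0 kcal/mol, from 19.1 kcal/mol to 16.1 kcal/mol.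

Now the two transition states, where the reacting atoms form a ring of five atoms in each member. The bond orders are of Wiberg's kind, in the IAO basis, at B3LYP-D3(BJ)/def2-SVP. On the position along the path, the transition state is early in both members. The bond to ask about is C9-C3, at the carbon that holds the halogen. Then comes O4-C8, at the methylene end, and then how evenly the two move. Bond by bond, the two members are about the same in the mean share of their change in bond order that the two forming bonds have made, the share of its change in bond order that C9-C3 has made, the share of its change in bond order that O4-C8 has made and the synchronicity, all at the transition state.

Then the closed rings. For the finished products, the reaction energy in electronic energy between the separate, relaxed molecules of the two sides at ωB97M-V/def2-TZVP//B3LYP-D3(BJ)/def2-SVP in the gas phase for the bromo member, -47.3 kcal/mol, is lower than that for the fluoro member, -45.4 kcal/mol. As a second reading of the two barriers, the barrier in electronic energy above the separated molecules at B3LYP-D3(BJ)/def2-SVP in the gas phase for the bromo member, 11.3 kcal/mol, is lower than that for the fluoro member, 14.2 kcal/mol.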